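The forecaster had no number of the calculation to go on, only the structures, the bond that changes, the level and the medium. The drawing is the place to start. The step is `COC(=O)[CH-:7][N+:8](=O)[O-].Br[C:9](=[CH2:4])[CH:3]=[O:6]>>COC(=O)[C@H:7]([N+:8](=O)[O-])[CH2:4]/[C:9](Br)=[CH:3]/[O-:6]`. As drawn, from left to right, this step is a conjugate addition to an unsaturated carbonyl compound. Partner A is `COC(=O)[CH-:7][N+:8](=O)[O-]`, which bears C7 and N8, and partner B is `[CH2:4]=[C:9](Br)[CH:3]=[O:6]`, which bears C3, C4, O6 and C9.

In partner A, C7 carries the formal negative charge and holds both an ester group and a nitro group, the latter through N8. In partner B, C9 carries the bromine and is double-bonded to the methylene carbon C4, while C3 is an aldehyde carbon with its oxygen O6. Reading across the arrow, C7-C4 forms, and it is the one bond that forms; none breaks. C4-C9 drops to a single bond, C9-C3 rises to a double bond, and C3-O6 drops to a single bond. The bromine stays on C9, and the negative charge ends up on O6.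

The forecaster reasoned that the two groups on C7 shared the negative charge and made this carbon a reluctant donor, and that this would raise the barrier. To the forecaster partner B looked unusually activated. It reasoned that C4 carried no substituent and that the bromine on C9 would help to carry the developing charge. It thought that the polar medium would solvate the charge on both sides, with no large penalty for either. The forecaster concluded that a weak nucleophile and a strong acceptor would offset each other, and that the barrier should come from that balance. It judged that trading one delocalised anion for another would be roughly balanced in energy, perhaps slightly favourable once the new bond was counted. The transition state should therefore be central, neither very early nor very late. The forecaster expected C7-C4 to be stretched beyond its final length at that point, near the middle of the approach.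

That is the forecast; now for the calculation. What follows is electronic energy at ωB97M-V/def2-TZVP on geometries from B3LYP-D3(BJ)/ma-def2-SVP (with p functions on hydrogen) in a conductor-like polarizable continuum model of dimethyl sulfoxide wherever nothing else is named, with each barrier counted from the separated molecules; the geometries were optimised in that medium too. The path runs in one stage. The saddle point on this path has a single imaginary frequency of 356i cm-1. The climb to it comes to a barrier of 3.0 kcal/mol in electronic energy above the separated molecules at ωB97M-V/def2-TZVP//B3LYP-D3(BJ)/ma-def2-SVP (with p functions on hydrogen) in a conductor-like polarizable continuum model of dimethyl sulfoxide. The blind forecast of 13.0 kcal/mol for the barrier in electronic energy above the separated molecules at ωB97M-V/def2-TZVP//B3LYP-D3(BJ)/ma-def2-SVP (with p functions on hydrogen) in a conductor-like polarizable continuum model of dimethyl sulfoxide was 10.0 kcal/mol too high. For the whole step the calculation has a reaction energy of -13.8 kcal/mol in electronic energy between the separate, relaxed molecules of the two sides at ωB97M-V/def2-TZVP//B3LYP-D3(BJ)/ma-def2-SVP (with p functions on hydrogen) in a conductor-like polarizable continuum model of dimethyl sulfoxide. By this measure and at this level, the step lies further downhill than the forecaster's guess of roughly balanced or slightly favourable.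

Next come the orbitals of the two partners. The gap from the HOMO of partner A to the LUMO of partner B at B3LYP-D3(BJ)/ma-def2-SVP (with p functions on hydrogen), 3.5 eV, is smaller than the gap from the HOMO of partner B to the LUMO of partner A at B3LYP-D3(BJ)/ma-def2-SVP (with p functions on hydrogen), 6.3 eV. Getting the partners into shape for the saddle point carries a price, and the electronic distortion energy of partner B at B3LYP-D3(BJ)/ma-def2-SVP (with p functions on hydrogen) in a conductor-like polarizable continuum model of dimethyl sulfoxide, 8.5 kcal/mol, is larger than that of partner A, 6.8 kcal/mol. Against that price stands an electronic interaction energy of -15.6 kcal/mol between the two distorted partners at the transition state at B3LYP-D3(BJ)/ma-def2-SVP (with p functions on hydrogen) in a conductor-like polarizable continuum model of dimethyl sulfoxide.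

Now to the two carbons that meet. By bond order is meant the Wiberg bond order in the IAO basis, by charge the IAO charge, at B3LYP-D3(BJ)/ma-def2-SVP (with p functions on hydrogen). The carbon of partner A carries a charge of -0.26 e on C7 at the reactant end of the path, and then a charge of -0.19 e on C7 at the transition state. Its partner carbon carries a charge of -0.22 e on C4 at the reactant end of the path, and then a charge of -0.21 e on C4 at the transition state.

The optimised saddle point has C7-C4 at 2.07 Å. The forecast of 2.15 Å for C7-C4 was 0.08 Å too long, which counts as a hit. The finished bond stands with C7-C4 at 1.58 Å at the product end of the path.

What of the bond orders at the saddle point? The new bond has a bond order of 0.43 for C7-C4 at the transition state, and C7-C4 has made 45% of its change in bond order. The chain from C4 out to O6 shows a bond order of 1.44 for C4-C9, a bond order of 1.26 for C9-C3 and a bond order of 1.62 for C3-O6. On the side of the nitro group stands a bond order of 1.11 for C7-N8. Last, the place of the saddle point on the path: the blind forecast that the transition state would be central holds: the saddle point is central.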